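`Oc1[cH:8][cH:4][cH:6][nH:7]1`

Both members share one ring: a five-membered ring holding the nitrogen N7, with a hydroxy group on the ring carbon that lies between N7 and C8. In the hydrogen member, `Oc1[cH:8][cH:4][cH:6][nH:7]1`, C4 carries a hydrogen; in the amino member, `N[c:4]1[cH:8]c(O)[nH:7][cH:6]1`, the same carbon carries an amino group. The step is written as `Oc1[cH:8][cH:4][cH:6][nH:7]1>>OC1=[C-:8][CH2:4][CH+:6][NH:7]1` for the parent. H8 leaves C8, where C8-H8 breaks, and arrives at the neighbouring carbon, where C4-H8 forms. The three atoms H8, C4 and C8 make up a three-membered ring at the transition state. In the product as drawn, C8 bears a formal negative charge and C6, next to N7, a formal positive one. The varied group thus sits directly on an atom that gains a bond, next to C8 and next to C6.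

From the structures alone, the forecaster reasoned that the migrating hydrogen would travel as a proton and that C4 would act as the site that catches it. An amino group on that carbon was mistakenly expected to push electron density onto it and to make it easier to protonate; such a donor in fact enriches the neighbouring C6 rather than its own carbon. Carrying that mistake further, the forecaster argued that the positive character developing at the transition state could be spread over the amino nitrogen as well as over N7, though protonation at C4 puts the charge on C6 and N7, out of conjugation with the amino group. It reasoned that the amino group would give up its conjugation in the product, where C4 is saturated, but that the donor would still be partly engaged at the transition state. The amino member should therefore have the barrier of lesser height, in the forecaster's view, with a moderate gap between the two.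

On conventions, unless something else is named, an energy here is an electronic energy at ωB97M-V/def2-TZVP on geometries from B3LYP-D3(BJ)/def2-SVP in the gas phase, and a barrier is counted from the minimum at the reactant end of the path. At this level of theory, the barrier of the amino member and that of the hydrogen member lie 0.2 kcal/mol apart, which counts as about the same. On the direction: the forecast that the amino member would have the lower barrier does not hold: the barrier for the hydrogen member, 78.3 kcal/mol, and that for the amino member, 78.1 kcal/mol, are about the same. On the size: the forecast of 3.0 kcal/mol for the gap by which the amino member would lie below the other came out 2.8 kcal/mol too large.

The transition states can then be set side by side. The amino group stands on C4. C4-H8 is the bond to ask about at once, and C8-H8 comes with it. For the parent the calculation gives that C8-H8 at the transition state of the hydrogen member, 1.56 Å, is longer than C4-H8, 1.17 Å. For the substituted ring, C8-H8 at the transition state of the amino member, 1.57 Å, is longer than C4-H8, 1.18 Å. For what comes next, bond orders are Wiberg bond orders in the IAO basis, at B3LYP-D3(BJ)/def2-SVP. In the parent, on average the two forming and breaking bonds stand at 76% of their change in bond order at the transition state of the hydrogen member, and at the transition state of the hydrogen member, C8-H8 and C4-H8 are about equally far along. In the substituted ring, on average the two forming and breaking bonds stand at 78% of their change in bond order at the transition state of the amino member, and C8-H8 and C4-H8 are about equally far along at the transition state of the amino member. As this level describes the path, the transition state is late in both members. Across the pair, the two members are about the same in the C4-H8 distance, the C8-H8 distance, the mean share of their change in bond order that the two forming and breaking bonds have made and the synchronicity, all at the transition state.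

There remains where the step ends, and at this level the reaction energy in electronic energy between the minima at the two ends of the path at ωB97M-V/def2-TZVP//B3LYP-D3(BJ)/def2-SVP in the gas phase for the hydrogen member, 72.4 kcal/mol, is lower than that for the amino member, 74.2 kcal/mol.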